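Notes for later. The forecaster could see the drawn structures, the bonds that change, the level and the medium, and it could see no number of the calculation. On the page stands `CN(C)[Si:9]N(C)C.C[SiH3:5]>>CN(C)[SiH:9](N(C)C)[SiH2:5]C`. As drawn, from left to right, this step is an insertion of a silylene into the Si-H bond of a hydrosilane. The silylene in this step bears a hetero atom on its silicon. Partner A is `CN(C)[Si:9]N(C)C`, which bears Si9, and partner B is `C[SiH3:5]`, which bears Si5 and H5.

Reading the drawing: on the left, Si9 carries two dimethylamino groups and nothing else. Si5 carries a methyl group and three hydrogens, and one of those hydrogens is H5. On the right, Si9 carries both amino groups, Si5 and the former H5, while Si5 keeps its methyl group and two hydrogens. So Si9-Si5 and Si9-H5 are new bonds, and Si5-H5 breaks.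

Now the forecast. The forecaster pictured the empty orbital on Si9 accepting electrons from Si5-H5, with H5 bridging the two silicon atoms. The forecaster reasoned that the nitrogen lone pairs would donate into that same empty orbital. The forecaster thought this donation would lower the electrophilicity of Si9 and raise the barrier. The forecaster judged the stabilisation incomplete in an acyclic arrangement, so the insertion should stay accessible. The forecaster expected the methyl group on Si5 to help a little. The forecaster argued that two new strong bonds replacing one would make the step strongly exothermic. The forecaster concluded that such a step should have an early transition state. At that point Si5-H5 was expected to be only mildly stretched. The Si9-Si5 distance was expected to be still long, well beyond a normal single bond between two silicon atoms. The forecaster guessed a figure for the barrier, and it guessed a length for each of those two bonds.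

On to the calculation, beginning with the geometry. How stretched is the breaking bond at the saddle point? The calculation has Si5-H5 at 1.49 Å at the reactant end of the path and Si5-H5 at 1.70 Å at the transition state. The forecast of 1.62 Å for Si5-H5 was 0.08 Å too short, which counts as a hit.

The silicon-silicon bond comes next. The finished bond stands at Si9-Si5 at 2.36 Å at the product end of the path, and the optimised saddle point has Si9-Si5 at 2.40 Å at the transition state. The forecast of 2.85 Å for Si9-Si5 was 0.45 Å too long.

That leaves the new bond to hydrogen. Here the computed structures give Si9-H5 at 1.50 Å at the product end of the path and Si9-H5 at 1.80 Å at the transition state. Si9-H5 at the transition state, 1.80 Å, is longer than Si5-H5, 1.70 Å.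

Lengths are one measure, and bond orders are another. The bond orders are of Wiberg's kind, in the IAO basis and the charges are IAO charges, at B3LYP-D3(BJ)/def2-SVP. How far has each bond come by that measure? The saddle point has Si9-Si5 with a bond order of 0.65 at the transition state, Si9-H5 with a bond order of 0.47 and Si5-H5 with a bond order of 0.43. Expressed as progress, Si9-Si5 has made 72% of its change in bond order. Likewise, Si9-H5 has made 53% of its change in bond order. For the breaking bond, Si5-H5 has made 55% of its change in bond order. On average the three forming and breaking bonds stand at 60% of their change in bond order. Along the path the bonds change in one stage. On the position of the saddle point along the path, the blind forecast that the transition state would be early does not hold: this is a central transition state.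

Which way does charge go? The two silicon atoms start from 0.47 e on Si9 at the reactant end of the path and 0.64 e on Si5. At the saddle point they stand at 0.60 e on Si9 at the transition state and 0.61 e on Si5. The hydrogen in play shows -0.13 e on H5 at the reactant end of the path and -0.13 e on H5 at the transition state. Counted by molecule, partner A has given up 0.05 e of charge at the transition state, and partner B has taken up 0.05 e of charge at the transition state.

Energies now. The level is PBE0-D3(BJ)/def2-TZVP//B3LYP-D3(BJ)/def2-SVP in the gas phase and the energies are given in electronic energy, unless something else is named; a barrier is counted from the separated molecules. The whole step comes out at a -32.3 kcal/mol reaction energy in electronic energy between the separate, relaxed molecules of the two sides at PBE0-D3(BJ)/def2-TZVP//B3LYP-D3(BJ)/def2-SVP in the gas phase. On the orbitals, the calculation places the HOMO of partner A at -5.5 eV at B3LYP-D3(BJ)/def2-SVP and the LUMO of partner B at 1.0 eV at B3LYP-D3(BJ)/def2-SVP. The gap from the HOMO of partner A to the LUMO of partner B at B3LYP-D3(BJ)/def2-SVP, 6.5 eV, is smaller than the gap from the HOMO of partner B to the LUMO of partner A at B3LYP-D3(BJ)/def2-SVP, 8.3 eV.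

Getting each partner into its saddle-point geometry has a price, and the electronic distortion energy of partner B at B3LYP-D3(BJ)/def2-SVP in the gas phase, 25.9 kcal/mol, is larger than that of partner A, 8.0 kcal/mol. Against that stands an electronic interaction energy of -12.1 kcal/mol between the two distorted partners at the transition state at B3LYP-D3(BJ)/def2-SVP in the gas phase.

Last comes the height of the climb, the question everything above was leading to. With the saddle point and the minima on both sides kept as optimised at B3LYP-D3(BJ)/def2-SVP, the barrier in electronic energy above the separated molecules in the gas phase comes to 21.7 kcal/mol at B3LYP-D3(BJ)/def2-SVP, 28.7 kcal/mol at B3LYP/6-31G(d), 21.0 kcal/mol at B3LYP-D3(BJ)/def2-TZVP, 22.8 kcal/mol at M06-2X/6-31G(d) and 14.7 kcal/mol at PBE0-D3(BJ)/def2-TZVP. The blind forecast of 13.0 kcal/mol for the barrier in electronic energy above the separated molecules at PBE0-D3(BJ)/def2-TZVP//B3LYP-D3(BJ)/def2-SVP in the gas phase was 1.7 kcal/mol too low, which counts as a hit.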